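`Cl/[CH:8]=[CH:5]/[CH:3]=[CH2:7].CO/[CH:2]=[CH:1]/C#N`

Student: If I quote a barrier for this cycloaddition, how much does the number depend on the level that I name with it?

Tutor: Start with the ring of atoms in which the bonds change. At the saddle point the reacting atoms C7, C3, C5, C8, C1 and C2 form a ring of six atoms, and its shape is endo. Four of these atoms come from the chlorodiene `Cl/[CH:8]=[CH:5]/[CH:3]=[CH2:7]`, in which C8 carries the chlorine and C7 is the methylene end. The other two come from the alkene `CO/[CH:2]=[CH:1]/C#N`, in which C2 carries the methoxy group and C1 the cyano group.

Read the changes off the drawn structures. C7-C2 forms and C8-C1 forms, so a ring closes. C7-C3 drops to a single bond, C5-C8 drops to a single bond, and C2-C1 drops to a single bond. C3-C5 rises to a double bond. The product is `CO[C@@H:2]1[CH2:7][CH:3]=[CH:5][C@@H:8](Cl)[C@H:1]1C#N`, a cyclohexene with the methoxy group, the cyano group and the chlorine on three neighbouring ring carbons.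

Before any energy, the convention: the level is B3LYP-D3(BJ)/def2-SVP in the gas phase and the energies are given in electronic energy, unless something else is named; a barrier is counted from the separated molecules. The saddle point and the minima on both sides were optimised at that level, and every other level is a single point on those geometries. Two things are open. What does going to each of the other levels do to the barrier? And how high is the barrier at each of them?

Take the shifts one level at a time, beginning with the change of basis set alone. There, in electronic energy in the gas phase, the change from B3LYP-D3(BJ)/def2-SVP to B3LYP-D3(BJ)/6-31G(d)//B3LYP-D3(BJ)/def2-SVP moves the barrier, counted from the separated molecules, by 0.0 kcal/mol, which counts as about the same. Next comes a level with another functional and another basis set: in electronic energy in the gas phase, the change from B3LYP-D3(BJ)/def2-SVP to M06-2X/6-311+G(d,p)//B3LYP-D3(BJ)/def2-SVP raises the barrier, counted from the separated molecules, by 2.8 kcal/mol. For the remaining level, in electronic energy in the gas phase, the change from B3LYP-D3(BJ)/def2-SVP to ωB97X-D/def2-TZVP//B3LYP-D3(BJ)/def2-SVP raises the barrier, counted from the separated molecules, by 8.0 kcal/mol.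

Now the barriers themselves, in the same order of levels. The calculation finds that on the geometries optimised at B3LYP-D3(BJ)/def2-SVP, the saddle point's and those of the minima on both sides, the barrier in electronic energy above the separated molecules in the gas phase comes to 20.7 kcal/mol at B3LYP-D3(BJ)/def2-SVP, 20.6 kcal/mol at B3LYP-D3(BJ)/6-31G(d), 23.5 kcal/mol at M06-2X/6-311+G(d,p) and 28.7 kcal/mol at ωB97X-D/def2-TZVP.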